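Start with the groups in the reaction in front of you, `C[C:9](/[CH:1]=[CH:5]\O)=[C:3](/C)N>>C[C:9]1=[CH:1][CH:5](O)[C:3]1(C)N`: an amino group and a methyl group on C3, a methyl group on C9, a hydroxyl group and one hydrogen on C5, and one hydrogen on C1. The bonds that change in this step: a carbon-carbon bond forms, a carbon-carbon single bond becomes a double bond and two carbon-carbon double bonds become single bonds; the members of its class, steps that start from one molecule, drawn from a public data set and recomputed here, share this pattern. The class takes in which changing bonds share an atom and leaves out all else in a structure; in size the members go up to 10 non-hydrogen atoms. What is the reactant? It is an open-chain diene, with the four carbons C3, C9, C1 and C5 in a row, double bonds at C3-C9 and C5-C1, and the single bond C9-C1 between them. C3 bears no hydrogen, and you find the hydroxyl group at the opposite end of the diene, on C5. Which atoms meet? The two ends do: the bond C3-C5 forms. What happens along the chain? C3-C9 drops to a single bond, C5-C1 drops to a single bond, and C9-C1 rises to a double bond. At the saddle point the reacting atoms form a ring of four atoms. What is new in the product, `C[C:9]1=[CH:1][CH:5](O)[C:3]1(C)N`? It is a cyclobutene, with a four-membered carbon ring and its double bond at C9-C1. C3 is now a ring carbon with four single bonds, to its amino group, its methyl group, C9 and C5, and C5 bears the hydroxyl group and one hydrogen beside its two ring neighbours. Barriers from the minimum at the reactant end of the path, in electronic energy, in the gas phase, on geometries optimised at B3LYP-D3(BJ)/def2-SVP. +1.5 kcal/mol: by so much this step's barrier moves from B3LYP-D3(BJ)/def2-SVP, 48.2 kcal/mol, to ωB97M-V/def2-TZVP, 49.7 kcal/mol. For that change the class's median is +1.2 kcal/mol over 388 steps computed alike; eight of ten lie between -0.1 kcal/mol and +2.5 kcal/mol; this step lies inside that span. The class's median move, +1.2 kcal/mol, is smaller than the allowance, so it is the allowance that counts; for a next step of this class computed alike, add the class's median to its barrier at B3LYP-D3(BJ)/def2-SVP and allow 1.3 kcal/mol either way for the barrier at ωB97M-V/def2-TZVP: the sum lay that near in eight of ten or more of the steps counted. If nothing is added, this step's barrier at B3LYP-D3(BJ)/def2-SVP is 1.5 kcal/mol off the one at ωB97M-V/def2-TZVP; with the median added the sum reads 49.4 kcal/mol and misses by 0.3 kcal/mol: within the allowance. This step is itself among the 388 steps counted.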